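`O=[C:4]=[CH:8]F.COC[CH:1]=[O:7]>>COC[C@@H:1]1[C@@H:8](F)[C:4](=O)[O:7]1`

`O=[C:4]=[CH:8]Br.COC[CH:1]=[O:7]>>COC[C@H:1]1[C@H:8](Br)[C:4](=O)[O:7]1`

The pair shown is made of two reactions of a single class: from left to right as drawn, a [2+2] cycloaddition of a ketene with a carbonyl compound to a beta-lactone each time.

The only change between the two structures is the halogen on C8: the fluoro member has fluorine there, the bromo member bromine. On the left-hand side of each reaction stand two separate molecules: the ketene, with C8 double-bonded to C4, and methoxyacetaldehyde, with C1 double-bonded to O7. The right-hand side of each is a single molecule, a beta-lactone with a four-membered ring. That ring is closed by two new bonds, which the left-hand side lacks: C8-C1 forms and C4-O7 forms. The C8-C4 double bond drops to a single bond, and the C1-O7 double bond drops to a single bond; neither pair of atoms comes apart. The changed group stands directly on C8 on both sides, a carbon whose bonds change: on the ketene's terminal carbon at the left, on the ring carbon between C1 and C4 at the right.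

Lower means more negative or less positive, and a lower member is named only where the two differ by more than 1.0 kcal/mol; reactants and products keep their gas-phase structures, and the solvent model is applied to these in a single-point calculation; one definition serves both members: right-hand side less left-hand side, taken between the separate, relaxed molecules of the two sides; neither the kind of energy nor the level changes: each number is an electronic reaction energy at B3LYP-D3(BJ)/def2-SVP.

The reaction energies in the gas phase are -46.7 kcal/mol (the fluoro member) and -38.8 kcal/mol (the bromo member); the two differ by 7.9 kcal/mol, with the fluoro member the lower.

In a conductor-like polarizable continuum model of toluene, -46.5 kcal/mol is computed as the reaction energy of the fluoro member, -38.6 kcal/mol as that of the bromo member; the fluoro member's reaction energy is the lower of the two, by 7.9 kcal/mol.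

Subtracting the fluoro member's reaction energy from the bromo member's gives the energy of a formal exchange: the bromo member's reaction forwards, the fluoro member's backwards.

The step from the gas phase to the conductor-like model of toluene changes the reaction energy of the fluoro member by +0.2 kcal/mol and that of the bromo member by +0.2 kcal/mol; the difference is +7.9 kcal/mol both times: unchanged to the tenth.

In this class, where 461 pairs of 357 reactions are counted, this change of medium shifts a reaction energy by 0.2 kcal/mol and the difference within a pair by 0.2 kcal/mol, median sizes; in eight pairs out of ten the difference changes by at most 0.4 kcal/mol; for the 393 pairs that can be ranked in the gas phase, the ranking in the conductor-like model of toluene is the same in 387, reversed in none and too close to call in 6; that count includes this pair.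

If a further pair from the class is to be judged, no correction is applied: the difference in the gas phase is taken over in the conductor-like model of toluene, and eight times out of ten that misses by 0.4 kcal/mol or less; in 387 of the 393 ranked pairs the lower member stays the same; in this class one reaction energy alone shifts no more than a difference changes: 0.2 kcal/mol against 0.2 kcal/mol in the median; the counts compare one setting with the other and give no verdict on the continuum model.

In this pair the difference is the same to the tenth at both settings, within the rule's 0.4 kcal/mol; in the gas phase as in the conductor-like model of toluene, the lower reaction energy belongs to the fluoro member.

How often such an estimate holds was counted on some computed cases of the class; for further cases it may hold less often.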